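In `C[C@@H:3]1[CH:1]=[C:2](c2ccccc2)[CH2:7][O:6][C:8]1=O>>C/[CH:3]=[CH:1]/[C:2](c1ccccc1)=[CH2:7].O=[C:8]=[O:6]`, a methyl group sits on C3, the carbon bonded to the carbonyl carbon C8, and a phenyl group sits on C2, one end of the double bond C1-C2. The ring of the reactant has six members, five carbons and one oxygen. C7 is a methylene group lying between C2 and O6, and O6 is bonded to C8, which also carries the carbonyl oxygen.

The step drawn here, read from left to right, is a retro-hetero-Diels-Alder loss of carbon dioxide from a 3,6-dihydro-2-pyranone to a diene.

Setting the two sides of the drawing against each other, two bonds break: C3-C8 and C7-O6. In the same step C3-C1 rises to a double bond, C2-C7 rises to a double bond and O6-C8 rises to a double bond, and C1-C2 drops to a single bond. The methyl group stays on C3 and the phenyl group on C2, in the diene `C=C(/C=C/C)c1ccccc1`, and C8 departs with both of its oxygens as `O=C=O`.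

One saddle point connects these two sides. How high does it stand? From which point is that height taken? And what becomes of the number when the structures stay as they are and the level of theory changes?

An energy needs its convention named. Unless something else is named, an energy here is an electronic energy at ωB97M-V/def2-TZVP on geometries from B3LYP-D3(BJ)/def2-SVP in the gas phase, and a barrier is counted from the reactant at its lowest located minimum. The climb from `C[C@@H]1C=C(c2ccccc2)COC1=O` to the saddle point comes out as a 45.3 kcal/mol barrier in electronic energy above the reactant at its lowest located minimum at ωB97M-V/def2-TZVP//B3LYP-D3(BJ)/def2-SVP in the gas phase.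

Now the starting point of the count. The left side of the reaction holds one molecule, so the count involves one species and no pair of partners. The path itself ends in a minimum on the reactant side, and that minimum is a starting point of its own. Counted from it, the calculation has a 45.3 kcal/mol barrier in electronic energy above the minimum at the reactant end of the path at ωB97M-V/def2-TZVP//B3LYP-D3(BJ)/def2-SVP in the gas phase.

The next question concerns the level of theory, with the same geometries throughout. Keeping the structures of the saddle point and of the minima on both sides as B3LYP-D3(BJ)/def2-SVP gave them, the barrier in electronic energy above the reactant at its lowest located minimum in the gas phase is 39.8 kcal/mol at B3LYP-D3(BJ)/def2-SVP, 39.5 kcal/mol at B3LYP/6-31G(d), 42.7 kcal/mol at PBE0-D3(BJ)/def2-TZVP, 44.4 kcal/mol at ωB97X-D/def2-TZVP and 45.3 kcal/mol at ωB97M-V/def2-TZVP. Each of the other levels can then be set against the level that supplied the geometries. For the first pair, going from B3LYP-D3(BJ)/def2-SVP to B3LYP/6-31G(d)//B3LYP-D3(BJ)/def2-SVP, in electronic energy in the gas phase, moves the barrier, counted from the reactant at its lowest located minimum, by 0.2 kcal/mol, which counts as about the same. For the next pair, going from B3LYP-D3(BJ)/def2-SVP to PBE0-D3(BJ)/def2-TZVP//B3LYP-D3(BJ)/def2-SVP, in electronic energy in the gas phase, raises the barrier, counted from the reactant at its lowest located minimum, by 2.9 kcal/mol. For the third pair, going from B3LYP-D3(BJ)/def2-SVP to ωB97X-D/def2-TZVP//B3LYP-D3(BJ)/def2-SVP, in electronic energy in the gas phase, raises the barrier, counted from the reactant at its lowest located minimum, by 4.6 kcal/mol.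

The right side of the reaction holds two molecules, the diene and carbon dioxide, and the energy of that end of the path remains to be given. The step has a reaction energy in electronic energy between the minima at the two ends of the path at ωB97M-V/def2-TZVP//B3LYP-D3(BJ)/def2-SVP in the gas phase that comes to -1.1 kcal/mol. The calculation also has a reaction energy in electronic energy between the minima at the two ends of the path at B3LYP-D3(BJ)/def2-SVP in the gas phase that comes to -1.5 kcal/mol.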